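`C[C:4]1(C)[C:2](=O)[CH:7]=[C:6]1c1ncco1`

At the reactant end of the path every bond stands as drawn. The reactant holds a four-membered carbocycle made of C2, C4, C6 and C7. C2 is the carbonyl carbon, C4 carries two methyl groups, C6 carries an oxazole ring through the ring carbon that lies between nitrogen and oxygen, and C7 bears one hydrogen. Within the four-membered ring, C7 and C6 are joined by a double bond, and the remaining ring bonds are single. The reaction as drawn is `C[C:4]1(C)[C:2](=O)[CH:7]=[C:6]1c1ncco1>>C[C:4](C)=[C:6](c1ncco1)[CH:7]=[C:2]=O`.

As drawn, from left to right, this step is an electrocyclic ring opening of a cyclobutenone to a vinylketene.

Comparing the two sides atom by atom, C2-C4 breaks, and the four-membered ring is lost with it. C2-C7 rises to a double bond, C6-C4 rises to a double bond, and C7-C6 drops to a single bond. On the right-hand side the same four carbons form an open chain, running C4, C6, C7, C2, with the oxygen at its C2 end. The two methyl groups stay on C4, and the oxazole ring stays on C6. The drawing leaves open where along the path the breaking bond changes, where the transition state lies and how high it stands.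

By bond order is meant the Wiberg bond order in the IAO basis, by charge the IAO charge. What follows is electronic energy at B3LYP-D3(BJ)/def2-SVP in the gas phase, with each barrier counted from the minimum at the reactant end of the path, wherever nothing else is named. The bond to look at is C2-C4, which links the carbonyl carbon to the carbon with the two methyl groups. At 5% of the stretch of the path in which the bonds change, the electronic energy at B3LYP-D3(BJ)/def2-SVP in the gas phase is 13.6 kcal/mol above the minimum at the reactant end of the path, with C2-C4 at 1.68 Å (bond order 0.83).

Where does C2-C4 reach the midpoint of its change? C2-C4 is half changed at 47% of the stretch of the path in which the bonds change. Along the path the bonds change in one stage.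

Where does the transition state lie? 53% of the stretch of the path in which the bonds change lies before the transition state.

How far apart are C2 and C4 at that point? At 53% of the stretch of the path in which the bonds change, the electronic energy at B3LYP-D3(BJ)/def2-SVP in the gas phase is 28.6 kcal/mol above the minimum at the reactant end of the path, with C2-C4 at 2.12 Å (bond order 0.39).

How far has the bond change come at the transition state? Judged by how far the bond change has come at the transition state, 59% (under 40% early, over 60% late), the transition state is central; the per cent of the stretch says where it lies on the way, which is another measure.

How high does the transition state stand? The calculation gives a barrier that comes to 28.6 kcal/mol in electronic energy above the minimum at the reactant end of the path at B3LYP-D3(BJ)/def2-SVP in the gas phase. Beside it stands a barrier that comes to 32.2 kcal/mol in electronic energy above the minimum at the reactant end of the path at ωB97M-V/def2-TZVP//B3LYP-D3(BJ)/def2-SVP in the gas phase.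

Once more the atoms to look at are C2 and C4. At 99% of the stretch of the path in which the bonds change, the electronic energy at B3LYP-D3(BJ)/def2-SVP in the gas phase is 18.4 kcal/mol above the minimum at the reactant end of the path, with C2-C4 at 2.56 Å (bond order 0.09). At 99% of that stretch the path is not yet at its end: the energy there lies 18.0 kcal/mol above the minimum at the product end of the path. The step has a reaction energy of 0.4 kcal/mol in electronic energy between the minima at the two ends of the path at B3LYP-D3(BJ)/def2-SVP in the gas phase.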